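Start with the ring of atoms in which the bonds change, and read it off this reaction: `C[C:4](O)=[O:1].C/[CH:2]=[CH:7]\O>>C[C:4]1(O)[O:1][CH:7](O)[CH:2]1C`. A class here gathers steps in which the same bonds change; in this step a carbon-carbon bond forms, a carbon-oxygen bond forms, a carbon-carbon double bond becomes a single bond and a carbon-oxygen double bond becomes a single bond; its fellow members are steps that start from two molecules, from a public data set, recomputed here. Membership goes by the changing bonds and by which of them share an atom, not by what else the molecules bear; the largest member has 10 non-hydrogen atoms. Which atoms make up that ring? At the saddle point the reacting atoms are C4, O1, C7 and C2, a ring of four atoms.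

What are the two molecules? One is acetic acid, the other an enol with three carbons. In the acid, C4 carries a methyl group and a hydroxyl group and is doubly bonded to O1, which bears nothing else. In the enol, C2 and C7 share the double bond; C2 carries a methyl group and a hydrogen, C7 a hydroxyl group and a hydrogen. Which atoms pair up? The labels tell you: C4 meets C2, and O1 meets C7. So C4-C2 forms and O1-C7 forms, two new bonds. What becomes of the two double bonds? C7-C2 drops to a single bond, and C4-O1 drops to a single bond. And what is new in the product? It has a ring of four atoms, with one oxygen and three carbons. C4 and C7 each hold two oxygens, the ring oxygen O1 and a hydroxyl group; C4 also bears a methyl group, C7 a hydrogen, and C2 a methyl group and a hydrogen.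

In this class two molecules meet at the saddle point; its barriers here are measured from the separated molecules, at B3LYP-D3(BJ)/def2-SVP, on that level's own geometries and harmonic frequencies, each gas ideal at 1 atm, 298.15 K. A Gibbs free energy of activation adds to the electronic barrier the changes in zero-point energy, thermal enthalpy and, times minus the temperature, entropy. This step's barrier: 48.5 kcal/mol in electronic energy, 63.7 kcal/mol in free energy; the correction is +15.2 kcal/mol. Taken alone the entropy term amounts to +14.8 kcal/mol; joining two freely moving molecules into one unit at the saddle point trades translation and rotation for vibration. Over 181 counted steps of the class: a median correction of +13.7 kcal/mol, +12.1 kcal/mol to +15.3 kcal/mol for four in five; this step's correction lies inside that range. On a further step of the class add 13.7 kcal/mol to the electronic barrier and keep a margin of 1.6 kcal/mol: that held in at least four of five counted steps. Here: 48.5 kcal/mol plus 13.7 kcal/mol makes 62.2 kcal/mol, against 63.7 kcal/mol computed: 1.5 kcal/mol apart, inside the margin.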